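The ketone `[O:4]=[C:1](C1CCCC1)C(F)(F)F` carries two groups on its carbonyl carbon C1, a trifluoromethyl group and a cyclopentyl ring, and its partner is ethanol, `CCO`. The second ketone, `[O:4]=[C:1](C1OCCO1)C(F)(F)F`, keeps the trifluoromethyl group and the same partner but has a 1,3-dioxolan-2-yl group in place of the cyclopentyl ring. Both rings have five atoms, and each is joined to C1 through one ring carbon. In the 1,3-dioxolan-2-yl group that ring carbon bears two oxygen atoms. The whole step, drawn for the cyclopentyl member, is `C[CH2:9][OH:8].FC(F)(F)[C:1](C1CCCC1)=[O:4]>>C[CH:9]=[O:8].FC(F)(F)[C@H:1](C1CCCC1)[OH:4]`. H9-C1 and H8-O4 form, and H9-C9 and O8-H8 break. The varied group therefore stands directly on an atom of the new H9-C1 bond.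

The forecaster reasoned that the two oxygen atoms would withdraw electron density from the carbonyl and make C1 a better hydride acceptor. The cyclopentyl group was thought to donate electron density into the carbonyl and to stabilize the ketone. The forecaster expected the lower barrier for the 1,3-dioxolan-2-yl member, and it guessed the size of the gap from how strongly such a carbon should withdraw.

What follows is electronic energy at ωB97M-V/def2-TZVP on geometries from B3LYP-D3(BJ)/def2-SVP in the gas phase, with each barrier counted from the separated molecules, wherever nothing else is named. On the direction of the effect, the blind forecast that the 1,3-dioxolan-2-yl member would have the lower barrier holds: the barrier in electronic energy above the separated molecules at ωB97M-V/def2-TZVP//B3LYP-D3(BJ)/def2-SVP in the gas phase for the 1,3-dioxolan-2-yl member, 20.1 kcal/mol, is lower than that for the cyclopentyl member, 24.5 kcal/mol. The blind forecast of 3.0 kcal/mol for the gap by which the 1,3-dioxolan-2-yl member would lie below the other, both barriers taken in electronic energy above the separated molecules at ωB97M-V/def2-TZVP//B3LYP-D3(BJ)/def2-SVP in the gas phase, came out 1.4 kcal/mol too small, which counts as a hit. Set side by side, the barrier in electronic energy above the separated molecules at ωB97M-V/def2-TZVP//B3LYP-D3(BJ)/def2-SVP in the gas phase of the cyclopentyl member lies 4.4 kcal/mol above that of the 1,3-dioxolan-2-yl member.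

The transition states come next, beginning at C1, where the group sits, and with H9, which passes between C9 and C1. The bond orders are of Wiberg's kind, in the IAO basis, at B3LYP-D3(BJ)/def2-SVP. For these two bonds and their partners in the comparison, the two members are about the same in the H9-C1 distance, the H9-C9 distance, the share of its change in bond order that H9-C1 has made and the share of its change in bond order that H9-C9 has made, all at the transition state. The other transferring hydrogen, H8, passes from O8 to O4. At the oxygen O4, H8-O4 at the transition state of the 1,3-dioxolan-2-yl member, 1.30 Å, is longer than that bond at the transition state of the cyclopentyl member, 1.24 Å, and the share of its change in bond order that H8-O4 has made at the transition state of the cyclopentyl member, 48%, is larger than that at the transition state of the 1,3-dioxolan-2-yl member, 42%. At the oxygen O8, O8-H8 at the transition state of the 1,3-dioxolan-2-yl member, 1.11 Å, is shorter than that bond at the transition state of the cyclopentyl member, 1.15 Å, and the share of its change in bond order that O8-H8 has made at the transition state of the cyclopentyl member, 47%, is larger than that at the transition state of the 1,3-dioxolan-2-yl member, 41%.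

Taking each member alone, at the transition state of the cyclopentyl member, H9-C1, H8-O4, H9-C9 and O8-H8 are about equally far along. Turning to the 1,3-dioxolan-2-yl member, H8-O4 and O8-H8 are about equally far along at the transition state of the 1,3-dioxolan-2-yl member, and at the transition state of the 1,3-dioxolan-2-yl member, H9-C9 and H9-C1 are about equally far along. Along the path, the transition state is central in both members. Across the whole step, the reaction energy in electronic energy between the separate, relaxed molecules of the two sides at ωB97M-V/def2-TZVP//B3LYP-D3(BJ)/def2-SVP in the gas phase for the cyclopentyl member, -5.3 kcal/mol, is higher than that for the 1,3-dioxolan-2-yl member, -12.3 kcal/mol. For the barriers once more, the barrier in electronic energy above the separated molecules at B3LYP-D3(BJ)/def2-SVP in the gas phase for the 1,3-dioxolan-2-yl member, 10.0 kcal/mol, is lower than that for the cyclopentyl member, 14.8 kcal/mol.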